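Two bonds have to be made in `Clc1ccc([N:3]=[N+:1]=[N-:2])cc1.C[C:4]1=[C:5](C)C(=O)OC1=O>>C[C@@:4]12C(=O)OC(=O)[C@:5]1(C)[N:2]=[N:1][N:3]2c1ccc(Cl)cc1`: N3-C4 and N2-C5. No bond is drawn as breaking, yet C4-C5 drops to a single bond, and N3-N1 drops to a single bond as well. N3 carries the chlorophenyl ring, while C4 and C5 each carry a methyl group and a carbonyl carbon. As drawn, from left to right, this step is a 1,3-dipolar cycloaddition of an azide to an alkene.

Before any barrier, what has to be known? First, where the structures come from: the saddle point and the minima on both sides were optimised at B3LYP-D3(BJ)/def2-SVP in the gas phase, and at that saddle point the reacting atoms form a ring of five atoms. Every other level here is a single point on those structures. How high is the barrier at the geometry's own level? What does each other level give? And how far does each number stand from the first?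

What follows is electronic energy at B3LYP-D3(BJ)/def2-SVP in the gas phase, with each barrier counted from the separated molecules, wherever nothing else is named. The step meets a 13.8 kcal/mol barrier in electronic energy above the separated molecules at B3LYP-D3(BJ)/def2-SVP in the gas phase. What of the other levels, taken one name after another? The first single point brings a 23.7 kcal/mol barrier in electronic energy above the separated molecules at B3LYP/6-31G(d)//B3LYP-D3(BJ)/def2-SVP in the gas phase. Next in line comes a 12.7 kcal/mol barrier in electronic energy above the separated molecules at B3LYP-D3(BJ)/6-31G(d)//B3LYP-D3(BJ)/def2-SVP in the gas phase. The same question, put to the next level, returns a 17.5 kcal/mol barrier in electronic energy above the separated molecules at M06-2X/6-31G(d)//B3LYP-D3(BJ)/def2-SVP in the gas phase. One further single point gives an 18.4 kcal/mol barrier in electronic energy above the separated molecules at M06-2X/6-311+G(d,p)//B3LYP-D3(BJ)/def2-SVP in the gas phase. The last level asked shows a 17.9 kcal/mol barrier in electronic energy above the separated molecules at ωB97X-D/def2-SVP//B3LYP-D3(BJ)/def2-SVP in the gas phase.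

Now the two ends of the path: where does the product lie against the starting molecules at each level? The calculation starts from a reaction energy that comes to -17.5 kcal/mol in electronic energy between the separate, relaxed molecules of the two sides at B3LYP-D3(BJ)/def2-SVP in the gas phase. The first single point has a reaction energy that comes to -7.5 kcal/mol in electronic energy between the separate, relaxed molecules of the two sides at B3LYP/6-31G(d)//B3LYP-D3(BJ)/def2-SVP in the gas phase. Next stands a reaction energy that comes to -18.3 kcal/mol in electronic energy between the separate, relaxed molecules of the two sides at B3LYP-D3(BJ)/6-31G(d)//B3LYP-D3(BJ)/def2-SVP in the gas phase. Then comes a reaction energy that comes to -23.8 kcal/mol in electronic energy between the separate, relaxed molecules of the two sides at M06-2X/6-31G(d)//B3LYP-D3(BJ)/def2-SVP in the gas phase. The following level brings a reaction energy that comes to -20.6 kcal/mol in electronic energy between the separate, relaxed molecules of the two sides at M06-2X/6-311+G(d,p)//B3LYP-D3(BJ)/def2-SVP in the gas phase. The last one shows a reaction energy that comes to -24.5 kcal/mol in electronic energy between the separate, relaxed molecules of the two sides at ωB97X-D/def2-SVP//B3LYP-D3(BJ)/def2-SVP in the gas phase.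

How far, then, does each barrier stand from the one at the geometry's own level? Taking the levels in the same order, set against B3LYP-D3(BJ)/def2-SVP, B3LYP/6-31G(d)//B3LYP-D3(BJ)/def2-SVP raises the barrier, counted from the separated molecules, by 9.9 kcal/mol; both barriers are in electronic energy in the gas phase. Next, set against B3LYP-D3(BJ)/def2-SVP, B3LYP-D3(BJ)/6-31G(d)//B3LYP-D3(BJ)/def2-SVP lowers the barrier, counted from the separated molecules, by 1.1 kcal/mol; both barriers are in electronic energy in the gas phase. For the third level, set against B3LYP-D3(BJ)/def2-SVP, M06-2X/6-31G(d)//B3LYP-D3(BJ)/def2-SVP raises the barrier, counted from the separated molecules, by 3.7 kcal/mol; both barriers are in electronic energy in the gas phase. For the fourth, set against B3LYP-D3(BJ)/def2-SVP, M06-2X/6-311+G(d,p)//B3LYP-D3(BJ)/def2-SVP raises the barrier, counted from the separated molecules, by 4.6 kcal/mol; both barriers are in electronic energy in the gas phase. And for the last, set against B3LYP-D3(BJ)/def2-SVP, ωB97X-D/def2-SVP//B3LYP-D3(BJ)/def2-SVP raises the barrier, counted from the separated molecules, by 4.1 kcal/mol; both barriers are in electronic energy in the gas phase.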